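The phenyl member: `c1ccc([CH:4]=[N+:7]=[N-:9])cc1.C[C:5]#[C:6]CO>>C[C:5]1=[C:6](CO)[C@H:4](c2ccccc2)[N:7]=[N:9]1`. The acetyl member: `CC(=O)[CH:4]=[N+:7]=[N-:9].C[C:5]#[C:6]CO>>CC(=O)[C@@H:4]1[N:7]=[N:9][C:5](C)=[C:6]1CO`. The two reactions shown share their class: either one, taken from left to right as drawn, is a 1,3-dipolar cycloaddition of a diazo compound to an alkyne.

Both reactions start from the same alkyne, which carries a methyl group on C5 and a hydroxymethyl group on C6. Both bring to it a diazo compound with the chain C4, N7, N9, drawn with a formal plus charge on N7 and a formal minus charge on N9. The left-hand side of each reaction is therefore two separate molecules, and the right-hand side is one molecule built on a ring of five atoms. That ring runs C4, N7, N9, C5, C6 and closes back onto C4. Two new bonds make it: C4-C6 forms and N9-C5 forms. No bond is lost outright. C4-N7 drops to a single bond, and C6-C5, a triple bond on the left-hand side, is a double bond on the right-hand side. The two formal charges are gone from the ring. The one group that is changed stands on C4: a phenyl group in the phenyl member, an acetyl group in the acetyl member. C4 is an atom whose bonds change, and the group sits directly on it on both sides, first on the diazo carbon and then on the ring carbon between N7 and C6.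

The four numbers rest on the structures optimised at B3LYP-D3(BJ)/def2-SVP; gas phase and electronic energy are common to the four reaction energies; either member's reaction energy is a difference between the separate, relaxed molecules of the two sides: right-hand side less left-hand side; lower means further towards the negative; at 1.0 kcal/mol or less apart, two reaction energies are too close to call. At B3LYP/def2-SVP the phenyl member shows a reaction energy of -42.3 kcal/mol, the acetyl member one of -43.5 kcal/mol; the acetyl member's reaction energy is the lower of the two, by 1.2 kcal/mol. The phenyl member's reaction energy at B3LYP-D3(BJ)/def2-SVP amounts to -51.0 kcal/mol, the acetyl member's to -51.5 kcal/mol, 0.5 kcal/mol from each other: no lower member is named. The difference, the acetyl member's reaction energy less the phenyl member's, is what a formal exchange would cost or give: the acetyl member's reaction forwards together with the phenyl member's backwards. Putting B3LYP-D3(BJ)/def2-SVP in place of B3LYP/def2-SVP shifts the phenyl member's reaction energy by -8.7 kcal/mol and the acetyl member's by -8.0 kcal/mol; the difference was -1.2 kcal/mol and becomes -0.5 kcal/mol: a change of 0.7 kcal/mol. The count for this class covers 566 pairs built from 491 reactions: by size, reaction energies shift by 6.8 kcal/mol in the median and differences change by 0.8 kcal/mol; eight in ten differences change by no more than 1.6 kcal/mol; of 415 pairs with a lower member at B3LYP/def2-SVP, that member is still the lower at B3LYP-D3(BJ)/def2-SVP in 372, the other one in 7, and the call is too close in 36; this pair was itself counted for the class. For a pair of the class that was not counted, take the difference at B3LYP-D3(BJ)/def2-SVP to be its value at B3LYP/def2-SVP: within 1.6 kcal/mol of that value eight times out of ten; the ranking is kept in 372 of 415 ranked pairs; single reaction energies are shifted at least twice as much, 6.8 kcal/mol against 0.8 kcal/mol in the median; whether either level is right in itself, these counts do not say. For this pair the rule is off by 0.7 kcal/mol, a miss within the 1.6 kcal/mol that covers eight pairs in ten; and a ranking is possible at B3LYP/def2-SVP (the acetyl member lower) but not at B3LYP-D3(BJ)/def2-SVP.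

How often such an estimate holds was counted on some computed cases of the class; for further cases it may hold less often.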